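Which bonds change in `COC(OC)[CH2:6][C:7]Cl>>COC(OC)/[CH:6]=[CH:7]\Cl`, read from left to right?

As drawn, from left to right, this step is a 1,2-shift of hydrogen in a singlet carbene.

The bond H6-C7 forms and the bond H6-C6 breaks. In the same step C6-C7 rises to a double bond. These are the changes to follow, and all of them lie on the two neighbouring carbons C6 and C7 and on the hydrogen H6 that passes between them.

Now the reactant, `COC([CH2:6][C:7]Cl)OC`. C7 is the carbene carbon: as drawn it has two bonds, one to C6 and one to chlorine, and it carries no hydrogen. C6 is a methylene carbon. It bears two hydrogens, H6 and one that stays on C6, and its other two bonds go to C7 and to an unlabelled carbon. That unlabelled carbon is the centre of a dimethyl acetal: it bears two methoxy groups and one hydrogen. So chlorine is the one substituent on C7, and the acetal carbon is the one substituent on C6 that is not hydrogen. Neither methoxy group takes part in a change. The bond from C6 to the acetal carbon is a single bond on both sides of the arrow, and the carbon-chlorine bond is drawn unchanged as well.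

The product is `COC(/[CH:6]=[CH:7]\Cl)OC`. What is new in it is the H6-C7 bond and the double bond between C6 and C7. C7 now bears chlorine and the former H6, and C6 bears the acetal carbon and the unnamed hydrogen. The double bond is drawn with the Z configuration, with chlorine and the acetal carbon on the same side.

In this class one molecule passes through the saddle point; level, geometries and harmonic frequencies: B3LYP-D3(BJ)/def2-SVP, gas phase; both barriers count from the reactant at its lowest located minimum. Added here is the change in zero-point energy, the energy that a molecule's vibrations keep even at absolute zero. In electronic energy 11.8 kcal/mol, with zero-point energy 9.9 kcal/mol: this reaction's correction comes to -1.9 kcal/mol. In the 117 reactions counted for this class the median correction is -2.0 kcal/mol, four in five from -2.6 kcal/mol to -1.6 kcal/mol. Taking 2.0 kcal/mol off the electronic barrier of each of these reactions gave the one with zero-point energy to within 0.6 kcal/mol in at least four cases in five: the margin to keep. What the median correction gives here, 9.8 kcal/mol, misses the computed 9.9 kcal/mol by 0.1 kcal/mol: inside the margin.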